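`C([C@H]1[N:1](CCC1)[CH:3]1[CH2:7][CH2:2][CH2:4][CH2:5][CH2:6]1)(Nc1noc(C(C)(C)C)c1)=O`

A: The part that moves is the carbon ring C3-C6-C5-C4-C2-C7, in this amide: `C([C@H]1[N:1](CCC1)[CH:3]1[CH2:7][CH2:2][CH2:4][CH2:5][CH2:6]1)(Nc1noc(C(C)(C)C)c1)=O`

B: What does that ring do?

A: The step is a cyclohexane ring leaving its chair.

B: Where does it begin and end?

A: The two minima are a chair and a twist-boat. The chair is the one in which N1 on C3 is equatorial.

B: C3 carries the five-membered amine ring through N1, and the amide, the isoxazole and the tert-butyl group lie beyond it. Where did the energies come from?

A: The origin of energies and geometries is a neural network potential named OrbMol v2. Before those energies, a forecast was made from the drawing and the motion alone.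

B: The forecaster saw a ring with no unsaturation and no heteroatom, and took it to behave almost like plain cyclohexane. The forecaster placed the barrier in forcing a stretch of the ring towards eclipsed torsions in a half-chair-like transition state, and began from the parent ring's cost and its twist-boat. With N1 already equatorial, the forecaster saw no axial crowding to relieve and no strain release on leaving the chair. The forecaster judged that the ring would twist to keep N1 in the most outward site of the twist-boat, away from flagpole contacts, which left the end form at the parent's energy or a touch under it, the chair around C3 being already a little distorted. The forecaster let the amide hydrogen, the isoxazole and the tert-butyl group ride along, and allowed rotation about C3-N1 to settle the nitrogen lone pair for little cost. The forecaster put the flattening on the far side around C5 and C4, and therefore held the barrier at the parent's value or just under it.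

A: Now the calculation. Counting starts at the starting minimum, in gas-phase electronic energy, unless noted.

B: The ring makes a climb of 11.0 kcal/mol in electronic energy to the saddle point, and the same step carries a free energy barrier of 11.0 kcal/mol at 298 K (low modes treated after Grimme).

A: The path was followed from a single starting conformer.

B: The guess for the barrier in electronic energy, 10.6 kcal/mol, turned out 0.4 kcal/mol too low.

A: Counted from the start, the final form is 5.6 kcal/mol higher in electronic energy. In free energy at 298 K, end minus start is 5.5 kcal/mol.

B: For end minus start in electronic energy the guess, 5.6 kcal/mol, equals what was computed.

A: That leaves a barrier of 5.4 kcal/mol in electronic energy for the way back.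

B: What happens to the ring's shape along the path?

A: The ring's puckering amplitude reads 0.59 Å in the transition state, against 0.57 Å in the chair and 0.79 Å in the twist-boat.

B: What stands behind those energies?

A: The potential aims to copy ωB97M-V in def2-TZVPD.

B: And past the twist-boat?

A: The step ends short of the inverted chair, which was not calculated.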